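I read the drawing before anything else: `CC/[CH:5]=[N+:6](/C)[O-:9].C[C:4]#[C:1]c1ncco1>>CC[C@H:5]1[N:6](C)[O:9][C:4](C)=[C:1]1c1ncco1`. On the left, C5 carries an ethyl group and one hydrogen. C5 is double-bonded to N6, and N6 carries a methyl group and O9. N6 has the positive formal charge and O9 the negative one. In the other partner, C4 carries a methyl group and C1 carries the oxazolyl ring. C1-C4 is drawn as a triple bond.

Now the bonds. Two bonds form, C5-C1 and O9-C4. C5-N6 drops to a single bond. C1-C4 ends up drawn as a double bond. A ring of five atoms closes, made of C5, N6, O9, C4 and C1.

The step drawn here, read from left to right, is a 1,3-dipolar cycloaddition of a nitrone to an alkyne.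

What would a forecaster make of the climb? The forecaster reasoned that the alkyne would have to bend both substituents away from linearity. It judged an internal alkyne like this one a poor acceptor. The forecaster expected the oxazolyl ring to give some activation by conjugation. It thought the methyl on C4 and the ethyl on C5 mildly donating.

And the end of the path? The forecaster reasoned that two sigma bonds would replace pi bonds. It assumed that the triple bond would be high in energy. It expected the product to keep a double bond conjugated with the oxazolyl ring. It expected the lost conjugation of the nitrone to temper the gain. It concluded that the reaction energy would be negative.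

I need numbers now, so I fix the convention: unless the sentence names something else, read every energy as electronic energy at ωB97M-V/def2-TZVP on geometries from B3LYP-D3(BJ)/def2-SVP in the gas phase and every barrier as measured from the complex of the two partners.

How high is the saddle point? The calculation gives a barrier of 17.6 kcal/mol above the complex of the two partners, in electronic energy at ωB97M-V/def2-TZVP//B3LYP-D3(BJ)/def2-SVP in the gas phase. The blind forecast of 19.0 kcal/mol for the barrier in electronic energy above the complex of the two partners at ωB97M-V/def2-TZVP//B3LYP-D3(BJ)/def2-SVP in the gas phase proved 1.4 kcal/mol too high, which counts as a hit.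

Next I keep the structures and change the method. Level after level on the same structures (the saddle point and the minima on both sides, from B3LYP-D3(BJ)/def2-SVP), the barrier in electronic energy above the complex of the two partners in the gas phase reads 16.4 kcal/mol at B3LYP-D3(BJ)/def2-SVP, 17.7 kcal/mol at B3LYP/6-31G(d), 14.4 kcal/mol at PBE0-D3(BJ)/def2-SVP, 19.6 kcal/mol at ωB97X-D/6-311+G(d,p) and 17.6 kcal/mol at ωB97M-V/def2-TZVP. I take the shifts one at a time. Going from B3LYP-D3(BJ)/def2-SVP to B3LYP/6-31G(d)//B3LYP-D3(BJ)/def2-SVP, in electronic energy in the gas phase, raises the barrier, counted from the complex of the two partners, by 1.3 kcal/mol. Going from B3LYP-D3(BJ)/def2-SVP to PBE0-D3(BJ)/def2-SVP//B3LYP-D3(BJ)/def2-SVP, in electronic energy in the gas phase, lowers the barrier, counted from the complex of the two partners, by 2.0 kcal/mol. Going from B3LYP-D3(BJ)/def2-SVP to ωB97X-D/6-311+G(d,p)//B3LYP-D3(BJ)/def2-SVP, in electronic energy in the gas phase, raises the barrier, counted from the complex of the two partners, by 3.2 kcal/mol.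

Where does the step lead? The path ends with a reaction energy that comes to -47.5 kcal/mol between the minima at the two ends of the path, in electronic energy at ωB97M-V/def2-TZVP//B3LYP-D3(BJ)/def2-SVP in the gas phase. The blind forecast of -45.0 kcal/mol for the reaction energy in electronic energy between the minima at the two ends of the path at ωB97M-V/def2-TZVP//B3LYP-D3(BJ)/def2-SVP in the gas phase proved 2.5 kcal/mol too high. I also note a reaction energy that comes to -43.7 kcal/mol between the minima at the two ends of the path, in electronic energy at B3LYP-D3(BJ)/def2-SVP in the gas phase.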